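`[Cl:4][C:5][Cl:6].C[C:2]#[C:8]C(F)F`

Who sits where: C5 carries two chlorines, Cl4 and Cl6, and nothing else; C2 carries a methyl group; C8 carries a difluoromethyl group, whose carbon has two fluorines and one hydrogen. C2 and C8 are joined to each other by a triple bond, so that molecule is an internal alkyne with a different group at each end. The other molecule is dichlorocarbene: C5 has only two bonds, and no atom bears a formal charge as drawn. With labels, the step is `[Cl:4][C:5][Cl:6].C[C:2]#[C:8]C(F)F>>C[C:2]1=[C:8](C(F)F)[C@:5]1([Cl:4])[Cl:6]`.

Bookkeeping. Every atom on the left turns up on the right, so this is a plain addition and nothing leaves. Two bonds form and no bond breaks as drawn: C5-C2 forms and C5-C8 forms, in the same step. C2-C8 is drawn triple on the left and double on the right. Counting at C2: three bonds to C8 and one to the methyl carbon on the left; two to C8, one to the methyl carbon and one to C5 on the right. That makes four on each side, and C8 has the same count with the difluoromethyl carbon in place of the methyl carbon. Cl4-C5 and C5-Cl6 are drawn single on both sides. The fluorines take part in no drawn bond change.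

The product as drawn is a cyclopropene: a three-membered carbon ring with the double bond inside it, and the third ring atom carrying both chlorines. C5 ends up bonded to both alkyne carbons, so the different groups at C2 and C8 leave one possible constitution.

How high is the barrier to this addition?

Each number in a solvent rests on single points at the gas-phase geometries, in electronic energy at B3LYP-D3(BJ)/def2-SVP, and is set against the gas phase; the barrier is counted from the complex of the two partners; up to 0.5 kcal/mol counts as about the same. For C5 adding across C2-C8, the calculation gives a barrier of 2.2 kcal/mol in the gas phase. For acetonitrile, the conductor-like model raises the barrier by 0.8 kcal/mol; SMD raises it by 0.5 kcal/mol: the second counts as about the same as in the gas phase. For toluene, the conductor-like model raises the barrier by 0.5 kcal/mol; SMD leaves it unchanged to the tenth of a kcal/mol: both count as about the same as in the gas phase. In the conductor-like model the barrier comes out about the same in acetonitrile and in toluene: 0.3 kcal/mol apart. By charge is meant the IAO charge. The labelled atoms are the carbene carbon C5 with its chlorines Cl4 and Cl6 and the alkyne carbons C2 and C8; at them C5-C2 and C5-C8 form, and C2-C8 goes from a triple bond as drawn to a double bond as drawn. At the transition state the labelled atoms bear 0.12 e less charge, signs aside, than at the reactant end of the path. Take 100 steps computed alike whose labelled atoms bear over 0.10 e less charge, signs aside, at the transition state: acetonitrile in the conductor-like model lowers the barrier in 31 of them, leaves it about the same in 36 and raises it in 33; this step is among the 33 with the higher barrier; in SMD acetonitrile leaves this step's barrier about the same.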